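Take the two dipoles as drawn. In `C[N+:2](=[CH2:4])[CH2-:3]` the carbon C4 carries two hydrogens, and in `C/[N+:2]([CH2-:3])=[CH:4]/[C:8](C)=O` it carries an acetyl group, attached through C8. N2 bears a methyl group in both, and C3 is a methylene end in both. The partner is the same each time, `CS[C:5]#[C:6]C`, with a thiomethyl group on C5 and a methyl group on C6. The hydrogen member as drawn is `C[N+:2](=[CH2:4])[CH2-:3].CS[C:5]#[C:6]C>>CS[C:5]1=[C:6](C)[CH2:4][N:2](C)[CH2:3]1`, and the acetyl member is `C/[N+:2]([CH2-:3])=[CH:4]/[C:8](C)=O.CS[C:5]#[C:6]C>>CS[C:5]1=[C:6](C)[C@@H:4]([C:8](C)=O)[N:2](C)[CH2:3]1`. Two new bonds form in each, C4-C6 and C3-C5, and each product has a five-membered ring. The one change sits directly on a reacting atom: C4 gains a bond to C6.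

The forecaster judged the thioalkyne to be moderately electron-rich. It reasoned, probably mistakenly since a simple azomethine ylide is electron-rich and usually reacts through its own filled orbital, that the alkyne's filled orbital and the dipole's empty orbital should carry the main interaction. It expected the acetyl group to pull electron density from the dipole and strengthen that interaction. It thought that substitution at a reacting end should cost a little. The forecaster judged that the electronic gain would outweigh that cost. The forecaster expected the acetyl member to have the lower barrier, by a clear margin.

Here the level is ωB97M-V/def2-TZVP//B3LYP-D3(BJ)/def2-SVP in the gas phase, energies are told in electronic energy and a barrier is measured from the separated molecules, save where something else is named. The blind forecast that the acetyl member would have the lower barrier does not hold: the barrier in electronic energy above the separated molecules at ωB97M-V/def2-TZVP//B3LYP-D3(BJ)/def2-SVP in the gas phase for the acetyl member, 5.5 kcal/mol, is higher than that for the hydrogen member, -1.5 kcal/mol. On the size of the gap, the blind forecast of 3.0 kcal/mol for the gap by which the acetyl member would lie below the other, both barriers taken in electronic energy above the separated molecules at ωB97M-V/def2-TZVP//B3LYP-D3(BJ)/def2-SVP in the gas phase, came out 10.0 kcal/mol too large. Member against member, the barrier in electronic energy above the separated molecules at ωB97M-V/def2-TZVP//B3LYP-D3(BJ)/def2-SVP in the gas phase of the acetyl member lies 7.0 kcal/mol above that of the hydrogen member.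

Now the two transition states, bond by bond. The bond orders are of Wiberg's kind, in the IAO basis, at B3LYP-D3(BJ)/def2-SVP. The transition state is early in both members. The acetyl group stands on C4, and the new bond at that carbon is the one to ask about next. The two members are about the same in the C4-C6 distance and the share of its change in bond order that C4-C6 has made, all at the transition state.

The bond at the other end of the dipole is C3-C5. For this bond, C3-C5 at the transition state of the acetyl member, 2.32 Å, is shorter than that bond at the transition state of the hydrogen member, 2.60 Å. On its share of the bond-order change, the share of its change in bond order that C3-C5 has made at the transition state of the acetyl member, 26%, is larger than that at the transition state of the hydrogen member, 14%.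

Each member also lets its two new bonds be set against each other. Within the hydrogen member, C3-C5 at the transition state of the hydrogen member, 2.60 Å, is longer than C4-C6, 2.50 Å, and at the transition state of the hydrogen member, C4-C6 and C3-C5 are about equally far along. For the acetyl member, C3-C5 at the transition state of the acetyl member, 2.32 Å, is shorter than C4-C6, 2.51 Å.

Where the step ends is the remaining question. At the product end, the reaction energy in electronic energy between the separate, relaxed molecules of the two sides at ωB97M-V/def2-TZVP//B3LYP-D3(BJ)/def2-SVP in the gas phase for the acetyl member, -71.5 kcal/mol, is higher than that for the hydrogen member, -87.1 kcal/mol.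

Does the C3-C5 distance at the transition state go along with the barrier here?

In this pair the lower barrier in electronic energy above the separated molecules at ωB97M-V/def2-TZVP//B3LYP-D3(BJ)/def2-SVP in the gas phase goes with the longer C3-C5 distance at the transition state.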